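`CC(=O)/[CH:6]=[CH:4]/[CH2:3][O:2][C:9](C)=[CH2:5]`

A: Take the ring of atoms in which the bonds change: O2, C3, C4, C6, C5 and C9. In `CC(=O)/[CH:6]=[CH:4]/[CH2:3][O:2][C:9](C)=[CH2:5]` they make an open chain, with C5 at one end and C6 at the other.

B: And the ring only exists at the saddle point?

A: Yes. There the reacting atoms form a ring of six atoms, in a boat shape, with the carbonyl of the acetyl group on C6 s-cis to the C4-C6 double bond. C5-C6 forms and O2-C3 breaks. C9-O2 rises to a double bond, and C3-C4 rises to a double bond. C5-C9 drops to a single bond, and C4-C6 drops to a single bond. The result is `CC(=O)[C@H:6]([CH2:5][C:9](C)=[O:2])[CH:4]=[CH2:3]`.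

B: So a ketone group appears at C9 and a vinyl group at C4. C6 keeps its acetyl group and becomes a stereocentre. Where do the structures come from?

A: The saddle point and the minima on both sides were optimised at B3LYP-D3(BJ)/def2-SVP. Every other level is a single point on those structures.

B: Then two things are open. How high is the barrier at the level of the geometries? And what does each of the other levels do to it?

A: The convention comes before any energy: what follows is electronic energy at B3LYP-D3(BJ)/def2-SVP in the gas phase wherever nothing else is named, with each barrier counted from the reactant at its lowest located minimum.

B: Shifts, then. Begin with the level whose name lacks only the dispersion term.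

A: For that one, set against B3LYP-D3(BJ)/def2-SVP, B3LYP/def2-SVP//B3LYP-D3(BJ)/def2-SVP raises the barrier, counted from the reactant at its lowest located minimum, by 4.7 kcal/mol, both in electronic energy in the gas phase.

B: Next the two levels that share a further name and differ in basis set.

A: With the Pople-type basis set, set against B3LYP-D3(BJ)/def2-SVP, ωB97X-D/6-311+G(d,p)//B3LYP-D3(BJ)/def2-SVP raises the barrier, counted from the reactant at its lowest located minimum, by 5.6 kcal/mol, both in electronic energy in the gas phase.

B: And its partner?

A: Here, set against B3LYP-D3(BJ)/def2-SVP, ωB97X-D/def2-TZVP//B3LYP-D3(BJ)/def2-SVP raises the barrier, counted from the reactant at its lowest located minimum, by 6.9 kcal/mol, both in electronic energy in the gas phase.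

B: One level remains.

A: For this level, set against B3LYP-D3(BJ)/def2-SVP, ωB97M-V/def2-TZVP//B3LYP-D3(BJ)/def2-SVP raises the barrier, counted from the reactant at its lowest located minimum, by 7.0 kcal/mol, both in electronic energy in the gas phase.

B: Now the barriers themselves. What does the level of the geometries give?

A: The optimised structures yield a barrier in electronic energy above the reactant at its lowest located minimum at B3LYP-D3(BJ)/def2-SVP in the gas phase that comes to 29.2 kcal/mol.

B: The same order of levels as before, please.

A: The single point next in line has a barrier in electronic energy above the reactant at its lowest located minimum at B3LYP/def2-SVP//B3LYP-D3(BJ)/def2-SVP in the gas phase that comes to 33.9 kcal/mol.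

B: Then the pair.

A: The calculation finds a barrier in electronic energy above the reactant at its lowest located minimum at ωB97X-D/6-311+G(d,p)//B3LYP-D3(BJ)/def2-SVP in the gas phase that comes to 34.8 kcal/mol.

B: And with the other basis set?

A: There it is a barrier in electronic energy above the reactant at its lowest located minimum at ωB97X-D/def2-TZVP//B3LYP-D3(BJ)/def2-SVP in the gas phase that comes to 36.1 kcal/mol.

B: Which leaves one.

A: Computed on the same structures, it comes out as a barrier in electronic energy above the reactant at its lowest located minimum at ωB97M-V/def2-TZVP//B3LYP-D3(BJ)/def2-SVP in the gas phase that comes to 36.2 kcal/mol.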